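Two reactions to keep side by side: the 4-acetylphenyl member, `CC(=O)c1ccc([C@H:6]2[CH:7]=[CH:3][CH2:5][N:1]=[N:2]2)cc1>>CC(=O)c1ccc(/[CH:6]=[CH:7]\[CH:3]=[CH2:5])cc1.[N:1]#[N:2]`, and the methyl member, `C[C@H:6]1[CH:7]=[CH:3][CH2:5][N:1]=[N:2]1>>C/[CH:6]=[CH:7]\[CH:3]=[CH2:5].[N:1]#[N:2]`. Taken from left to right as drawn, each of the two reactions is a retro-Diels-Alder loss of dinitrogen from a 3,6-dihydropyridazine to a diene.

One change separates the two structures: the group on C6 is 4-acetylphenyl in the 4-acetylphenyl member and methyl in the methyl member. Everything else in the drawing is shared, so one account of the bonds does for both.

The left-hand side is a single molecule built on a six-membered ring with two adjacent nitrogens. Going round that ring: N1, N2, C6, C7, C3, C5, and back to N1. The right-hand side is two molecules: dinitrogen, made of N1 and N2, and an open-chain diene with the carbon sequence C6, C7, C3, C5.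

Bonds gone: C6-N2 breaks and C5-N1 breaks, which opens the ring and frees the nitrogen pair. C7-C3 drops to a single bond. New on the right: C6-C7 rises to a double bond, C3-C5 rises to a double bond, and N1-N2 rises to a triple bond.

Now the group. On the left it sits on C6, itself an atom whose bonds change, the ring carbon bonded to N2. On the right it sits on C6 again, now one end of the diene. In the methyl member, the methyl carbon is the atom bonded to C6. In the 4-acetylphenyl member, a carbon of the benzene ring is bonded to C6, and the acetyl group stands para to that carbon, further off from the atoms whose bonds change.

For both members the reaction energy is taken between the separate, relaxed molecules of the two sides, right-hand side less left-hand side; neither the kind of energy nor the medium changes: each number is an electronic reaction energy in the gas phase; two reaction energies within 1.0 kcal/mol of each other are too close to call; otherwise the more negative one is named as the lower; at neither level is a structure relaxed again: reactants and products stand as optimised at B3LYP-D3(BJ)/def2-SVP. At M06-2X/def2-TZVP the 4-acetylphenyl member shows a reaction energy of -40.2 kcal/mol, the methyl member one of -38.2 kcal/mol; the two differ by 2.0 kcal/mol, with the 4-acetylphenyl member the lower. For the reaction energy at ωB97M-V/def2-TZVP the calculation returns -38.6 kcal/mol for the 4-acetylphenyl member and -37.3 kcal/mol for the methyl member; the 4-acetylphenyl member's reaction energy is the lower of the two, by 1.3 kcal/mol. The difference, the methyl member's reaction energy less the 4-acetylphenyl member's, is what a formal exchange would cost or give: the methyl member's reaction forwards together with the 4-acetylphenyl member's backwards. The step from M06-2X/def2-TZVP to ωB97M-V/def2-TZVP changes the reaction energy of the 4-acetylphenyl member by +1.6 kcal/mol and that of the methyl member by +0.9 kcal/mol; that takes the difference from +2.0 kcal/mol to +1.3 kcal/mol: a change of 0.7 kcal/mol. From 253 reactions of this class 315 pairs were formed and counted: the median shift of a reaction energy is 1.2 kcal/mol in size, the median change of a difference 0.3 kcal/mol; eight in ten differences change by 0.6 kcal/mol or less; of 227 pairs with a lower member at M06-2X/def2-TZVP, that member is still the lower at ωB97M-V/def2-TZVP in 211, the other one in none, and the call is too close in 16; this pair is one of the pairs counted for the class. In the case of one more pair from this class, estimate the difference at ωB97M-V/def2-TZVP by the one at M06-2X/def2-TZVP; eight times out of ten the two lie within 0.6 kcal/mol; the lower member stays the lower in 211 of 227 pairs that can be ranked; for a single reaction energy the median shift is 1.2 kcal/mol: at least twice a difference's 0.3 kcal/mol; agreement between the two settings is counted; the accuracy of either level is a separate matter. This pair's own difference changes by 0.7 kcal/mol between the two settings, outside the rule's 0.6 kcal/mol; the ranking is the same both times: the 4-acetylphenyl member lies lower at M06-2X/def2-TZVP and at ωB97M-V/def2-TZVP.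

How often such an estimate holds was counted on some computed cases of the class; for further cases it may hold less often.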